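Look at what sits where in `C[Si](C)(C)O[C:5](=[CH2:3])[CH2:4][N:7]=[N+:2]=[N-:1]>>C[Si](C)(C)O[C:5]([CH2:3][N:1]=[N+:2]=[N-:7])=[CH2:4]`. Read the left-hand structure from the oxygen outward. A trimethylsilyl group sits on the oxygen, and that oxygen sits on C5. C5 is bonded to two carbons: C3, a methylene end held by the double bond, and C4, a methylene that carries the azide group through N7. The azide is a chain of three nitrogens, N7, N2 and N1, with a formal plus charge on N2 and a formal minus charge on N1. C3 and C4 carry nothing else beyond their hydrogens. On the right-hand side the azide hangs on C3 through N1, N7 is now the end of the chain with the formal minus charge, and C4 is the methylene end of the double bond.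

As drawn, from left to right, this step is a [3,3]-sigmatropic shift of an allylic azide (Winstein rearrangement). The molecules on the two sides of this step are the same, though atoms have changed places: the step is degenerate.

Reading the two drawings against each other, N1-C3 forms and N7-C4 breaks. C4-C5 rises to a double bond and C5-C3 drops to a single bond. The silicon, its three methyl groups and the oxygen on C5 are drawn alike on both sides. The drawing stops there; distances, bond orders and energies have to come from the calculation. Bond orders are Wiberg bond orders in the IAO basis. Unless something else is named, an energy here is an electronic energy at B3LYP-D3(BJ)/def2-SVP in the gas phase and a barrier is counted from the minimum at the reactant end of the path. The path has a single stage.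

Look at C3 and N1, the pair that has to meet, and at C4 and N7, the pair that has to part. 1% of the way along the stretch of the path in which the bonds change, the electronic energy at B3LYP-D3(BJ)/def2-SVP in the gas phase lies 9.1 kcal/mol above the minimum at the reactant end of the path; N1-C3 measures 2.67 Å (bond order 0.04), N7-C4 measures 1.53 Å (0.88).

With N1-C3 and N7-C4 as the bonds to watch, where does the transition state lie? At the transition state the two forming and breaking bonds stand, on average, at 50% of their change in bond order; under 40% counts as early and over 60% as late, so it is central; the per cent of the stretch measures something else, the place on the way.

Go back to the same two pairs of atoms, N1 with C3 and N7 with C4. 50% of the way along the stretch of the path in which the bonds change, the electronic energy at B3LYP-D3(BJ)/def2-SVP in the gas phase lies 25.5 kcal/mol above the minimum at the reactant end of the path; N1-C3 measures 2.06 Å (bond order 0.40), N7-C4 measures 2.06 Å (0.40). The path goes on beyond the point at 50% of that stretch: the energy there is still 25.5 kcal/mol above the minimum at the product end of the path. In the calculation, the step has a reaction energy that comes to 0.0 kcal/mol in electronic energy between the minima at the two ends of the path at B3LYP-D3(BJ)/def2-SVP in the gas phase.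

How high is the climb from the allylic azide on the left? The calculation gives a 25.5 kcal/mol barrier in electronic energy above the minimum at the reactant end of the path at B3LYP-D3(BJ)/def2-SVP in the gas phase. Right beside it stands a 28.7 kcal/mol barrier in electronic energy above the minimum at the reactant end of the path at ωB97M-V/def2-TZVP//B3LYP-D3(BJ)/def2-SVP in the gas phase.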